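`Br[C:9]#[N+:1][O-:2].Cc1ccc(S(=O)(=O)[C:4]#[N:8])cc1`

A bromine atom sits on C9 and a sulfonyl group sits on C4 in the reaction `Br[C:9]#[N+:1][O-:2].Cc1ccc(S(=O)(=O)[C:4]#[N:8])cc1>>Cc1ccc(S(=O)(=O)[c:4]2[o:2][n:1][c:9](Br)[n:8]2)cc1`. The step drawn here, read from left to right, is a 1,3-dipolar cycloaddition of a nitrile oxide to a nitrile.

One reactant, `[O-:2][N+:1]#[C:9]Br`, is the nitrile oxide: a chain of three atoms, C9, N1 and O2, with a triple bond drawn between C9 and N1, a formal positive charge on N1 and a formal negative charge on O2. Its only substituent is the bromine, which stands directly on the carbon end, C9, while O2 is the terminal atom at the other end. The other reactant, `Cc1ccc(S(=O)(=O)[C:4]#[N:8])cc1`, is the nitrile: C4 is triple-bonded to N8 and carries the sulfur of the sulfonyl group directly. That sulfur bears two oxygen atoms and a benzene ring, and the ring has a methyl group at the position para to sulfur. N8 is a terminal atom and carries no substituent. None of the five reacting atoms bears hydrogen.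

Two new bonds join the reactants. C9-N8 forms between the bromine-bearing carbon and the nitrile nitrogen. O2-C4 forms between the oxygen end of the nitrile oxide and the sulfonyl-bearing carbon. No bond breaks as drawn. C9-N1, a triple bond in the reactant, is a double bond in the product, `Cc1ccc(S(=O)(=O)[c:4]2[n:8][c:9](Br)[n:1][o:2]2)cc1`, and N8-C4 goes the same way from triple to double. N1 and O2 remain bonded to each other, and the formal charges drawn on them are gone in the product. The product ring, an oxadiazole, runs from C4 through O2, N1, C9 and N8 back to C4. In it, N8 stands between the two ring carbons, and O2 and N1 are neighbours. The bromine stays on C9, the sulfonyl group stays on C4, and the methyl-bearing benzene ring takes no part in the change of bonds. At the saddle point the reacting atoms form a ring of five atoms, with C9, N1 and O2 coming from one reactant and C4 and N8 from the other.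

At B3LYP-D3(BJ)/def2-SVP in the gas phase: electronic energies, counted from the complex of the two partners; a bond's progress is the share made of its change in Wiberg bond order between the path's two ends. 14.4 kcal/mol up to the saddle point, -52.8 kcal/mol from end to end of the path. At the saddle point C9-N8 measures 2.11 Å (bond order 0.27) and O2-C4 measures 2.18 Å (bond order 0.23). 21%: so far, on the mean, the two forming bonds have come at the saddle point; over 59 steps of the class, computed alike, the median is 21%, and the middle eight tenths run from 19% to 23%: this step lies inside that span. Up to a reaction energy of -52.5 kcal/mol, their median, these steps make up the more downhill half, with saddle points at a median of 20%; the other half at 22%: in this class the bonds have come less far at the saddle points of the more downhill steps; this step is of the more downhill half. From class to class: of the 154 classes computed alike, the third whose median reaction energies are the most downhill (-108.0 kcal/mol to -35.0 kcal/mol) has its classes' saddle points at a median of 26%, the middle third 39%, the third at the uphill end (-10.0 kcal/mol to +38.3 kcal/mol) 51%; this step's class, at -52.5 kcal/mol, is of the first third; for related steps textbooks know this direction, the more downhill the earlier the saddle point, as the Hammond postulate. Eight of ten or more of the steps of this step's class keep within 2 points of its median; allow for as much on a next step of the class; less far the more downhill that next step is.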